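Question: through what transition state, and at what energy cost, does the step `C[N:9]1[CH2:1][C@:8](C)(c2ccccc2F)[C:5]1=O>>C[N:9]=[C:5]=O.C[C:8](c1ccccc1F)=[CH2:1]` run?

The reactant `C[N:9]1[CH2:1][C@:8](C)(c2ccccc2F)[C:5]1=O` is a four-membered ring. N9 carries a methyl group and is bonded to the carbonyl carbon C5 and to the methylene carbon C1. C8 stands between C1 and C5 and carries a methyl group and a fluorophenyl group, so it has no hydrogen. C1 has two hydrogens and C8 has none, and these two carbons end up as the two ends of the alkene.

As drawn, from left to right, this step is a [2+2] cycloreversion of a beta-lactam to an alkene and an isocyanate.

Two bonds break, C8-C5 and C1-N9. C8-C1 rises to a double bond in the alkene, and N9-C5 rises to a double bond in the isocyanate. This leaves several questions open. Does the path pass through an intermediate? How long are the two breaking bonds at the saddle point, and has one come further than the other? Where does the saddle point lie between reactant and products? How high is the climb, and where does the step end?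

On the shape of the path, the path has a single stage. The ring starts with a C8-C5 distance of 1.55 Å at the reactant end of the path and a C1-N9 distance of 1.46 Å. The optimised structure of the saddle point has lengths of 1.94 Å for C8-C5 and 2.20 Å for C1-N9 at the transition state.

To judge how far each bond has come, we need a measure, and the bond orders are of Wiberg's kind, in the IAO basis and the charges are IAO charges, at B3LYP-D3(BJ)/def2-SVP. The bond order of C8-C5 at the transition state, 0.41, is larger than that of C1-N9, 0.24. In terms of progress, C8-C5 has made 54% of its change in bond order at the transition state, and C1-N9 has made 75% of its change in bond order. At the transition state, C8-C5 is less advanced than C1-N9. On average the two breaking bonds stand at 65% of their change in bond order at the transition state, and the calculation gives a synchronicity of 0.84 at the transition state. The two ring bonds that stay show C8-C1 with a bond order of 1.34 at the transition state and N9-C5 with a bond order of 1.56.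

What becomes of the charge on the ring nitrogen? The path carries N9 with a charge of -0.18 e at the reactant end of the path and N9 with a charge of -0.40 e at the transition state.

As for the position between the two ends, the saddle point is late.

Now the energy of the step. Unless something else is named, an energy here is an electronic energy at ωB97M-V/def2-TZVP on geometries from B3LYP-D3(BJ)/def2-SVP in the gas phase and a barrier is counted from the reactant at its lowest located minimum. The calculation puts the climb at a barrier of 61.6 kcal/mol at ωB97M-V/def2-TZVP//B3LYP-D3(BJ)/def2-SVP in the gas phase, in electronic energy, above the reactant at its lowest located minimum. Computed for the whole step, the end point comes as an 18.8 kcal/mol reaction energy at ωB97M-V/def2-TZVP//B3LYP-D3(BJ)/def2-SVP in the gas phase, in electronic energy, between the separate, relaxed molecules of the two sides.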